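`C/[N:9]=[CH:4]/[CH:6]=[C:8](/c1ccccc1Cl)[O:1][C:3](C)=O>>C[N:9](/[CH:4]=[CH:6]\[C:8](c1ccccc1Cl)=[O:1])[C:3](C)=O`

`C/[N:9]=[CH:4]/[CH:6]=[C:8](/c1cccc(F)c1)[O:1][C:3](C)=O>>C[N:9](/[CH:4]=[CH:6]\[C:8](c1cccc(F)c1)=[O:1])[C:3](C)=O`

As drawn, from left to right, either reaction is a 1,5-shift of an acyl group from oxygen to nitrogen.

Same in both: the backbone runs N9, C4, C6, C8, O1. N9 carries a methyl group and is double-bonded to C4, C4 is singly bonded to C6, C6 is double-bonded to C8, and C8 holds O1 and an aryl ring. O1 carries an acetyl group through C3, which also bears a methyl group and a carbonyl oxygen. So each reactant is an imine at one end and an enol acetate at the other.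

The bond changes are the same for both members. N9-C3 forms and O1-C3 breaks, which hands the acetyl group from O1 to N9. Along the backbone, C8-O1 rises to a double bond, C6-C8 drops to a single bond, C4-C6 rises to a double bond, and N9-C4 drops to a single bond.

The one group that differs is the aryl ring on C8. The 2-chlorophenyl member has chlorine ortho to the ring carbon bonded to C8; the 3-fluorophenyl member has fluorine meta to that carbon. C8 is an atom of neither N9-C3 nor O1-C3. It is bonded to O1, so the ring sits next to an atom that loses a bond, and the halogen stands out on the ring itself.

Each product is an amide at N9 and an aryl ketone at C8, joined through the alkene of C4 and C6, and each keeps its own aryl ring.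

Two barriers that lie 1.0 kcal/mol or less apart count as too close to call; each structure is optimised at B3LYP-D3(BJ)/def2-SVP, and the harmonic frequencies are computed on it at the same level; the two barriers have one kind of zero: the reactant at its lowest located minimum; the barriers are told at B3LYP-D3(BJ)/def2-SVP, in the gas phase, all of them; the zero-point-corrected energy is the electronic energy plus the zero-point energy of the harmonic vibrations.

In electronic energy, the 2-chlorophenyl member has a barrier of 8.7 kcal/mol and the 3-fluorophenyl member one of 7.5 kcal/mol; between the two lies a gap of 1.2 kcal/mol, the 3-fluorophenyl member being the lower.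

In the zero-point-corrected energy the barrier is 8.9 kcal/mol for the 2-chlorophenyl member and 7.7 kcal/mol for the 3-fluorophenyl member: the two lie 1.2 kcal/mol apart, and the 3-fluorophenyl member has the lower barrier.

Between electronic energy and the zero-point-corrected energy the two barriers move by +0.2 kcal/mol (the 2-chlorophenyl member) and +0.2 kcal/mol (the 3-fluorophenyl member): taken as the 3-fluorophenyl member's barrier less the 2-chlorophenyl member's, the gap is -1.2 kcal/mol before the change and after, no move to the tenth.

Across 171 counted pairs of 150 reactions in this class, a single barrier moves by a median of 0.2 kcal/mol, the gap of a pair by a median of 0.1 kcal/mol, signs left aside; eight of ten gaps keep within 0.3 kcal/mol; the order that is called in electronic energy, in 104 pairs, stands in the zero-point-corrected energy in 100, is turned round in none and is too close to call in 4; this pair is among those counted.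

With a further pair of the class in view, the gap in the zero-point-corrected energy is estimated as the gap in electronic energy, plus or minus 0.3 kcal/mol in eight cases of ten; the barriers themselves move at least twice as far: 0.2 kcal/mol in the median against 0.1 kcal/mol; the 0.3 kcal/mol comes from the spread of the gaps' moves and holds nothing of the error of the harmonic treatment.

The gap of this pair moves by 0.0 kcal/mol, which lies within the 0.3 kcal/mol of eight in ten; the order of the two holds, with the 3-fluorophenyl member the lower in electronic energy as in the zero-point-corrected energy.

How often such an estimate holds was counted on some computed cases of the class; for further cases it may hold less often.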